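What barrier do two kinds of calculation give for this step, does the step go with its class, and what should I allow for on a next step of that class?

Start with the groups that sit on the reacting atoms in the step `C[CH2:5][CH2:8][OH:7].[H]/[N:2]=[CH:6]\N>>[O:7]=[CH2:8].C[CH2:5][CH:6](N)[NH2:2]`. By its class are meant the steps of two public data sets, computed anew, that share its pattern of bonds formed, broken and changed in order between the same elements.

Two molecules stand on the left of the arrow. One is propanol, a straight chain of three carbons with the hydroxyl group at its end. In it, C8 carries two hydrogens and the oxygen O7, and O7 carries the hydrogen H7. The neighbouring carbon, C5, carries two hydrogens and the methyl group that closes the chain. The other molecule is formamidine. Its carbon, C6, carries one hydrogen and an amino group, and a double bond joins C6 to N2, which carries one hydrogen. Neither molecule has a ring or a formal charge.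

Now compare the two sides of the arrow, one bond at a time. C8-C5 breaks, and O7-H7 breaks as well. C5-C6 forms, and H7-N2 forms. C8-O7 rises to a double bond, and C6-N2 drops to a single bond. All of this happens in the same step. At the saddle point the reacting atoms C5, C6, N2, H7, O7 and C8 form a ring of six atoms.

Two products stand on the right. One is formaldehyde, in which C8 keeps its two hydrogens and now has a double bond to O7. In the other, C6 is a saturated carbon bearing an ethyl group, one hydrogen and two amino groups, and one of those amino groups is N2 with the former H7 on it.

Gas phase, electronic energies, barriers from the separated molecules; the geometries come from B3LYP-D3(BJ)/def2-SVP.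

This step's barrier reads 60.9 kcal/mol at B3LYP/def2-SVP and 53.7 kcal/mol at B3LYP-D3(BJ)/def2-SVP, a move by -7.2 kcal/mol.

Among the 130 steps of its class computed alike the median move is -6.7 kcal/mol; between -8.1 kcal/mol and -5.5 kcal/mol lie eight of ten: this step lies inside that span.

A next step of this class computed alike: its barrier at B3LYP/def2-SVP plus the class's median, give or take 1.4 kcal/mol, is what to expect at B3LYP-D3(BJ)/def2-SVP: it held in eight of ten or more of these steps.

On this step itself 60.9 kcal/mol with the median added gives 54.2 kcal/mol, 0.5 kcal/mol from the 53.7 kcal/mol at B3LYP-D3(BJ)/def2-SVP: within that allowance; without the median added the miss is 7.2 kcal/mol; this step is itself among the 130 steps counted.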